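Start where nothing has yet changed, with two separate molecules and a list of what has to be known. One is `CC[N+:1](=[CH2:4])[O-:8]`: N1 carries a positive formal charge, an ethyl group, a double bond to the methylene carbon C4 and a single bond to the negatively charged O8. The other is `NC(=O)[CH:2]=[CH2:3]`, where C2 bears the amide group and is doubly bonded to the terminal methylene C3. The product is `CC[N:1]1[CH2:4][C@@H:2](C(N)=O)[CH2:3][O:8]1`, a ring of five atoms made up of N1, C4, C2, C3 and O8.

Reading reactants against product gives the bookkeeping. C4-C2 forms. O8-C3 forms. C4-N1 drops to a single bond, and C2-C3 drops to a single bond as well. In the product N1 and O8 bear no formal charge. At the transition state the reacting atoms form a ring of five atoms, and the arrangement treated is the exo one, with the amide carbonyl group s-trans to the reacting C2-C3 double bond.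

The drawings say nothing on three things. How high is the climb? Where on the path does the top lie? Do the two new bonds change together or one after the other? Each of these needs a number or a computed fact, and each number needs its conventions stated beforehand. On the energies: unless something else is named, an energy here is an electronic energy at B3LYP-D3(BJ)/def2-SVP in the gas phase, and a barrier is counted from the complex of the two partners. On the measure of bonding: the bond orders are of Wiberg's kind, in the IAO basis.

What has to be known at the reactant end is how wide the two gaps are, C4 to C2 and O8 to C3, and what the energy is there. In the calculation, at 1% of the stretch of the path in which the bonds change the electronic energy at B3LYP-D3(BJ)/def2-SVP in the gas phase is 7.1 kcal/mol above the complex of the two partners, with C4-C2 at 2.88 Å (bond order 0.04), O8-C3 at 2.56 Å (0.07).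

The next thing to look at is the top of the path. Where is it? According to the computed path, the transition state lies at 53% of the stretch of the path in which the bonds change. How high is it? The saddle point stands for a barrier in electronic energy above the complex of the two partners at B3LYP-D3(BJ)/def2-SVP in the gas phase that comes to 16.5 kcal/mol. A sceptic asks at once what a second functional makes of the same geometries. That check yields a barrier in electronic energy above the complex of the two partners at ωB97M-V/def2-TZVP//B3LYP-D3(BJ)/def2-SVP in the gas phase that comes to 17.2 kcal/mol.

Now the question of sequence. A ring closed by two new bonds leaves open whether one end closes while the other waits. What must be followed is the bond order of each new bond along the whole stretch. Followed in this way, along the path O8-C3 and C4-C2 change together.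

What remains to be looked at is the product end. Are the two contacts there at the lengths of bonds, and where is the energy relative to the starting complex? Close to the end of the stretch, at 98% of the stretch of the path in which the bonds change the electronic energy at B3LYP-D3(BJ)/def2-SVP in the gas phase is 13.6 kcal/mol below the complex of the two partners, with C4-C2 at 1.63 Å (bond order 0.92), O8-C3 at 1.50 Å (0.91).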